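`N[O:7][CH3:4].C/[CH:8]=[CH:1]\C`

Both reactions use the same first reactant, `[CH3:4][O:7]N`, in which the methyl carbon C4 is bonded to the oxygen O7. The second reactant is an alkene with the double bond C1-C8. In the methyl member it is `C/[CH:8]=[CH:1]\C`, with a methyl group on each alkene carbon. In the amino member it is `C/[CH:1]=[CH:8]\N`, where C1 keeps its methyl group and C8 bears an amino group.

Which bonds change? C4-O7 breaks, C4-C8 forms and O7-C1 forms, as the labelled reaction `N[O:7][CH3:4].C/[CH:8]=[CH:1]\C>>C[CH:8]([C@@H:1](C)[O:7]N)[CH3:4]` displays. The four reacting atoms make a ring of four atoms at the transition state. The varied group sits directly on C8, the carbon that receives the methyl group from oxygen, and next to C1, the carbon that receives O7.

What would one expect from this exchange? The forecaster reasoned that the alkene gives its pi electrons into the breaking carbon-oxygen bond. It reasoned that the lone pair of the amino group should make the double bond a stronger giver of electrons. The forecaster thought that the polarisation of the amino alkene would be mismatched, with the greater share of the pi orbital on C1. It reasoned that a contact between the hydrogens on the amino nitrogen and the oxygen or nitrogen of the other reactant should help a little. The forecaster expected the amino member to have the lower barrier, and it expected the gap to be small.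

For what comes next, energies are given in electronic energy at B3LYP-D3/TZVP in the gas phase, unless something else is named, and a barrier is counted from the separate reactants, each as the data set optimised it on its own. The energies are the RGD1 data set's own, at B3LYP-D3/TZVP; the set assigned each saddle point to its reaction with a trained classifier and reports no path followed from any of them at a DFT level; bond orders and charges are ours, at B3LYP-D3(BJ)/def2-SVP on the data set's geometries. On which member stands where, the blind forecast that the amino member would have the lower barrier does not hold: the barrier in electronic energy at B3LYP-D3/TZVP in the gas phase (above the separate reactants, each as the data set optimised it on its own) for the amino member, 69.6 kcal/mol, is higher than that for the methyl member, 65.4 kcal/mol. As to the size of the difference, the blind forecast of 3.0 kcal/mol for the gap by which the amino member would lie below the other, both barriers taken in electronic energy at B3LYP-D3/TZVP in the gas phase (above the separate reactants, each as the data set optimised it on its own), came out 7.2 kcal/mol too large. Set side by side in the calculation, the barrier in electronic energy at B3LYP-D3/TZVP in the gas phase (above the separate reactants, each as the data set optimised it on its own) of the amino member lies 4.2 kcal/mol above that of the methyl member.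

Where do the two steps come out in energy? According to the computed values, the reaction energy in electronic energy at B3LYP-D3/TZVP in the gas phase (between the molecules of the two sides, each as the data set optimised it on its own) for the amino member, -21.7 kcal/mol, is higher than that for the methyl member, -25.2 kcal/mol.

How far have the bonds changed at each saddle point? Here bond orders are Wiberg bond orders in the IAO basis, at B3LYP-D3(BJ)/def2-SVP on the data set's geometries. By that measure the two members are about the same in the share of its change in bond order that C4-C8 has made, the share of its change in bond order that O7-C1 has made and the share of its change in bond order that C4-O7 has made, all at the transition state, and the transition state is central in both members. Within each member, at the transition state of the methyl member, O7-C1 and C4-C8 are about equally far along, whereas at the transition state of the amino member, C4-C8 is less advanced than C4-O7.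

What do the distances show? The amino group stands on C8. The bond to ask about next is the new one to that carbon: C4-C8 at the transition state of the methyl member, 2.34 Å, is shorter than that bond at the transition state of the amino member, 2.43 Å. For the bond that gives up the methyl group, C4-O7 at the transition state of the amino member, 2.15 Å, is longer than that bond at the transition state of the methyl member, 2.09 Å. For the new bond at the neighbouring carbon, O7-C1 at the transition state of the amino member, 1.89 Å, is shorter than that bond at the transition state of the methyl member, 1.95 Å.

Which of these distances goes along with the barrier in this pair?

In this pair the lower barrier in electronic energy at B3LYP-D3/TZVP in the gas phase goes with the shorter C4-C8 distance at the transition state.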